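What has to be made and broken in `F[C:10]([CH:4]=[C:1]=[O:5])=[O:8].[CH:6]#[CH:9]>>F[c:10]1[cH:4][c:1](=[O:5])[cH:9][cH:6][o:8]1`? Two bonds have to be made, O8-C6 and C1-C9, and the remaining changes are changes of bond order.

As drawn, from left to right, this step is a [4+2] cycloaddition of an alpha-oxoketene with an alkyne to a 4H-pyran-4-one.

What are the two molecules? The first, `[O:5]=[C:1]=[CH:4][C:10](=[O:8])F`, is a ketene: its chain runs O5, C1, C4, with double bonds O5-C1 and C4-C1. C4 carries one hydrogen and is also joined to C10, the carbon of an acyl fluoride, which bears the fluorine and the doubly bonded O8. The second, `[CH:6]#[CH:9]`, is acetylene, with C6 and C9 joined by a triple bond and one hydrogen on each.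

Which atoms are linked? The four-atom stretch O8, C10, C4, C1 has O8 and C1 as its ends. C1 bears no hydrogen, and O8 is bonded to C10 alone. The two carbons of acetylene bridge these ends: O8-C6 forms at one end and C1-C9 forms at the other.

What happens to the bonds already there? O8-C10 drops to a single bond. C10-C4 rises to a double bond. C4-C1 drops to a single bond. C6-C9 drops to a double bond. O5-C1 is drawn as a double bond on both sides.

What is new in the product, `[O:5]=[c:1]1[cH:9][cH:6][o:8][c:10](F)[cH:4]1`? A six-membered ring now holds O8, C6, C9, C1, C4 and C10. Its oxygen is O8, the fluorine stands on the neighbouring C10, and O5 is the carbonyl oxygen on C1, opposite O8 in the ring.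

B3LYP-D3(BJ)/def2-SVP, gas phase, for energies, geometries and harmonic frequencies alike; in this class two molecules meet at the saddle point, and both barriers count from the separated molecules.

Vibrations keep half a quantum each even at absolute zero: the zero-point energy; its change on the way to the saddle point goes into the barrier.

This reaction's barrier: 16.2 kcal/mol in electronic energy, 17.4 kcal/mol with zero-point energy; the correction is +1.2 kcal/mol.

239 reactions counted for the class: a median correction of +1.0 kcal/mol, four in five between +0.7 kcal/mol and +1.3 kcal/mol.

What to try on a further reaction of the class: add 1.0 kcal/mol, allow a margin of 0.3 kcal/mol; at least four cases in five stayed inside that.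

Here: 17.2 kcal/mol by the sum, 17.4 kcal/mol by the calculation: 0.2 kcal/mol apart, inside the margin.

How often such an estimate holds was counted on some computed cases of the class; for further cases it may hold less often.

On the same geometries the more reliable ωB97M-V/def2-TZVP gives this step an electronic barrier of 24.1 kcal/mol.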